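Start with what hangs on the reacting atoms, in the reaction as drawn: `C=[C:2](N)[O:5][N:6]=[CH2:8]>>C=[C:2](N)[N+:6]([O-:5])=[CH2:8]`. In this step, as in every member of its class, a carbon-nitrogen bond forms and a carbon-oxygen bond breaks; the members are steps that start from one molecule, all from two public data sets and recomputed here. The sorting looks at the changing bonds and at which of them share an atom, at nothing beyond in the molecule; the members hold up to 10 non-hydrogen atoms.

The reactant is an open chain, an oxime ether of formaldehyde whose oxygen carries an aminovinyl group. C2 is the alkene carbon of that group: it bears the amino group, a double bond to an unlabelled terminal methylene, and a single bond to O5. O5 carries no hydrogen and has two neighbours, C2 and N6. N6 stands between O5 and C8, and its double bond is to C8, a methylene end with two hydrogens. Along the chain the reacting atoms read C2, O5, N6, C8, and the reactant has no formal charge anywhere. One bond breaks and one forms, and both are at C2: C2-O5 breaks, and C2-N6 is the new bond. The product is a nitrone: N6 now bears C2, O5 and C8 and has a formal positive charge, O5 is a terminal oxygen with a formal negative charge, and C2 has nitrogen where it had oxygen.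

On geometries from B3LYP-D3(BJ)/def2-SVP throughout: electronic energies in the gas phase, with barriers from the minimum at the reactant end of the path. This step's barrier is 61.6 kcal/mol at B3LYP-D3(BJ)/def2-SVP and 62.4 kcal/mol at ωB97M-V/def2-TZVP: it moves by +0.8 kcal/mol. The 120 steps of its class computed alike show -0.6 kcal/mol in the median for that change, eight of ten between -2.1 kcal/mol and +3.6 kcal/mol: this step lies inside that span. The class's median move, -0.6 kcal/mol, is smaller than the allowance, so it is the allowance that counts; what carries over to a next step computed alike is the barrier at B3LYP-D3(BJ)/def2-SVP plus the class's median, with an allowance of 4.2 kcal/mol, as an estimate of the barrier at ωB97M-V/def2-TZVP: eight of ten or more of the counted steps lay inside. With nothing added this step's barriers at B3LYP-D3(BJ)/def2-SVP and at ωB97M-V/def2-TZVP lie 0.8 kcal/mol apart; the sum with the median, 61.0 kcal/mol, is 1.4 kcal/mol off, within the allowance; here the barrier at B3LYP-D3(BJ)/def2-SVP taken as it is lies nearer than the sum. The 120 steps counted include this step.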